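`FC(F)(F)[C:9]#[N+:3][S-:5].C[C:7]1=[CH:2]CCCC1=O`

As drawn, both reactions start from the same ketone, `C[C:7]1=[CH:2]CCCC1=O`, a six-membered ring with a carbon-carbon double bond beside the carbonyl group. That double bond joins C7, which carries a methyl group and stands next to the carbonyl carbon, to C2, which carries one hydrogen. The other partner is a chain of three atoms, C9, N3 and S5, drawn with a positive charge on N3 and a negative charge on S5: `FC(F)(F)[C:9]#[N+:3][S-:5]` in the trifluoromethyl member, `C[C:9]#[N+:3][S-:5]` in the methyl member. Two bonds form, C9-C2 and S5-C7, and a ring closes. The one change between the members is the group on C9, and C9 is itself an atom that gains a bond.

From the structures alone, the forecaster reasoned that the barrier would depend mainly on how far the chain must bend and how well its empty orbital could accept electron density from the double bond. The trifluoromethyl group should help on both counts. The forecaster reasoned that this group would pull electron density out of the chain and lower the empty orbital on C9. The forecaster also expected the chain to resist bending at C9 with less force. The forecaster concluded that the trifluoromethyl member would have the lower barrier, and it guessed a size for the gap.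

Barriers are counted from the separated molecules; unless something else is named they are given in electronic energy, in the gas phase, at ωB97M-V/def2-TZVP//B3LYP-D3(BJ)/def2-SVP. The blind forecast that the trifluoromethyl member would have the lower barrier holds: the barrier in electronic energy above the separated molecules at ωB97M-V/def2-TZVP//B3LYP-D3(BJ)/def2-SVP in the gas phase for the trifluoromethyl member, 4.2 kcal/mol, is lower than that for the methyl member, 9.1 kcal/mol. On the size of the effect, the blind forecast of 2.5 kcal/mol for the gap by which the trifluoromethyl member would lie below the other, both barriers taken in electronic energy above the separated molecules at ωB97M-V/def2-TZVP//B3LYP-D3(BJ)/def2-SVP in the gas phase, came out 2.4 kcal/mol too small. In the calculation, the barrier in electronic energy above the separated molecules at ωB97M-V/def2-TZVP//B3LYP-D3(BJ)/def2-SVP in the gas phase of the trifluoromethyl member lies 4.9 kcal/mol below that of the methyl member. The level used for the geometries has its own pair of values: the barrier in electronic energy above the separated molecules at B3LYP-D3(BJ)/def2-SVP in the gas phase for the trifluoromethyl member, -1.9 kcal/mol, is lower than that for the methyl member, 3.1 kcal/mol.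

Next come the two transition states. By bond order is meant the Wiberg bond order in the IAO basis, by charge the IAO charge, at B3LYP-D3(BJ)/def2-SVP. The new bonds C9-C2 and S5-C7 are the place to start, and with them the ring atoms C2 and C7. The transition state is early in both members. The two members are about the same in the share of its change in bond order that C9-C2 has made, the share of its change in bond order that S5-C7 has made, the charge on C2 and the charge on C7, all at the transition state.

What remains is the pair of atoms at the ends of the chain. C9 carries the varied group: the charge on C9 at the transition state of the trifluoromethyl member, 0.02 e, is more negative than that at the transition state of the methyl member, 0.12 e. At S5, the other end of the chain, the charge on S5 at the transition state of the trifluoromethyl member, 0.09 e, is more positive than that at the transition state of the methyl member, 0.02 e. The step ends in the ring-closed products `C[C@]12SN=C(C(F)(F)F)[C@H]1CCCC2=O` and `CC1=NS[C@]2(C)C(=O)CCC[C@H]12`, and there the reaction energy in electronic energy between the separate, relaxed molecules of the two sides at ωB97M-V/def2-TZVP//B3LYP-D3(BJ)/def2-SVP in the gas phase for the methyl member, -45.6 kcal/mol, is higher than that for the trifluoromethyl member, -57.3 kcal/mol.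

Does the charge on S5 at the transition state go along with the barrier in this pair?

In this pair the lower barrier in electronic energy above the separated molecules at ωB97M-V/def2-TZVP//B3LYP-D3(BJ)/def2-SVP in the gas phase goes with the more positive charge on S5 at the transition state.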